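Let us begin with what the forecaster has in front of it: the drawn structures, the list of bonds that change, the level and the medium. It has no geometry, no energy and no charge from any calculation. On the board the whole step is `O=[C:7]=[CH:3]F.CCO[CH:5]=[CH2:9]>>CCO[C@@H:5]1[C:7](=O)[C@@H:3](F)[CH2:9]1`. For the names, partner A is `O=[C:7]=[CH:3]F`, which bears C3 and C7, and partner B is `[CH2:9]=[CH:5]OCC`, which bears C5 and C9. C3 carries the fluorine, C7 carries the carbonyl oxygen, C5 carries the ethoxy group and C9 is the methylene end. C3-C9 forms and C7-C5 forms, and the product as drawn is a four-membered ring with the ketone, the fluorine and the ethoxy group on it.

Now the reasoning from the structures alone. The forecaster reasoned that C7 is the electrophilic site of its molecule. It reasoned that the ethoxy group could steady positive charge at C5, and that the fluorine and the carbonyl group could take up negative charge on the other side. The forecaster concluded that charge separation would be well accommodated, and that the two new bonds would form very unevenly. It expected C7-C5 to be the shorter of the two contacts at the saddle point and C3-C9 to be still long. The forecaster judged that such a geometry would sit early on the way to the ring. For the barrier it thought that the pairing of a good donor with a good acceptor should keep the cost small.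

We turn to the optimised saddle point and take the geometry one bond at a time. The calculation places C7-C5 at 1.80 Å at the transition state. The forecast of 1.98 Å for C7-C5 is 0.18 Å longer than the calculated value. For the other contact we find C3-C9 at 2.48 Å. On that distance, the forecast of 2.75 Å for C3-C9 is 0.27 Å longer than the calculated value.

How far have the bonds come? A word on definitions: charges are IAO charges and bond orders are Wiberg bond orders in the IAO basis, at B3LYP-D3(BJ)/def2-SVP. By that count, C7-C5 has covered 59% of the way to its product bond order at the transition state, and C3-C9 has covered 28% of the way to its product bond order. Across the pair, the two forming bonds have made 43% of their change in bond order on average. As to where the saddle point lies on the path, the blind forecast that the transition state would be early does not hold: this is a central transition state.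

What remains is the height of the climb. Our convention: the level is ωB97M-V/def2-TZVP//B3LYP-D3(BJ)/def2-SVP in the gas phase and the energies are given in electronic energy with zero-point energy, unless something else is named; a barrier is counted from the complex of the two partners. The computed profile has a barrier in electronic energy with zero-point energy above the complex of the two partners at ωB97M-V/def2-TZVP//B3LYP-D3(BJ)/def2-SVP in the gas phase that comes to 18.8 kcal/mol. The blind forecast of 10.5 kcal/mol for the barrier in electronic energy with zero-point energy above the complex of the two partners at ωB97M-V/def2-TZVP//B3LYP-D3(BJ)/def2-SVP in the gas phase lies 8.3 kcal/mol under the calculated value.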